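What can be read off the structures, ahead of any energy? The step as drawn is `C[C@H:4]1[CH:6]=[C:2](C2CCCC2)[CH2:7][S:9]1(=O)=O>>C/[CH:4]=[CH:6]\[C:2](C1CCCC1)=[CH2:7].O=[S:9]=O`. The reactant is a five-membered ring in which S9 carries two oxygens and is bonded to two carbons, C4 and C7. Those two carbons differ: C4 bears a methyl group and one hydrogen, while C7 is a plain methylene. The cyclopentyl group stands on C2, which is bonded to C7, and C6, with one hydrogen, links C2 to C4 through the ring's double bond.

Which bonds have to change? C4-S9 breaks and C7-S9 breaks, and S9 leaves with both its oxygens. C4-C6 rises to a double bond, C2-C7 rises to a double bond, and C6-C2 drops to a single bond. As drawn, from left to right, this step is a cheletropic loss of sulfur dioxide from a 3-sulfolene to a diene.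

What has to be known about any barrier for this step? Its level, to begin with. The saddle point and the minima on both sides were optimised at B3LYP-D3(BJ)/def2-SVP, and each other level named here is a single point on those geometries. The level is B3LYP-D3(BJ)/def2-SVP in the gas phase and the energies are given in electronic energy, unless something else is named; a barrier is counted from the reactant at its lowest located minimum.

Three questions stay open. What does leaving the geometry's own level do to the barrier? What barrier then stands at each level? And where do the diene and sulfur dioxide lie relative to the reactant at each of them?

The names of the levels suggest an order: a swap of functional, then a change of basis set as well, then a third functional. For the swap of functional, in electronic energy in the gas phase, the change from B3LYP-D3(BJ)/def2-SVP to PBE0-D3(BJ)/def2-SVP//B3LYP-D3(BJ)/def2-SVP raises the barrier, counted from the reactant at its lowest located minimum, by 8.1 kcal/mol. With the basis set changed as well, in electronic energy in the gas phase, the change from B3LYP-D3(BJ)/def2-SVP to PBE0-D3(BJ)/def2-TZVP//B3LYP-D3(BJ)/def2-SVP raises the barrier, counted from the reactant at its lowest located minimum, by 14.3 kcal/mol. For the third functional, in electronic energy in the gas phase, the change from B3LYP-D3(BJ)/def2-SVP to ωB97M-V/def2-TZVP//B3LYP-D3(BJ)/def2-SVP raises the barrier, counted from the reactant at its lowest located minimum, by 15.8 kcal/mol.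

A shift alone leaves the sceptic asking for the barriers themselves. The barrier in electronic energy above the reactant at its lowest located minimum in the gas phase, always with the saddle point and the minima on both sides as optimised at B3LYP-D3(BJ)/def2-SVP, comes to 23.6 kcal/mol at B3LYP-D3(BJ)/def2-SVP, 31.7 kcal/mol at PBE0-D3(BJ)/def2-SVP, 37.9 kcal/mol at PBE0-D3(BJ)/def2-TZVP and 39.4 kcal/mol at ωB97M-V/def2-TZVP.

What remains is the energy of the two sides of the step. The calculation opens with a reaction energy in electronic energy between the separate, relaxed molecules of the two sides at B3LYP-D3(BJ)/def2-SVP in the gas phase that comes to 13.5 kcal/mol. Next stands a reaction energy in electronic energy between the separate, relaxed molecules of the two sides at PBE0-D3(BJ)/def2-SVP//B3LYP-D3(BJ)/def2-SVP in the gas phase that comes to 24.8 kcal/mol. Then comes a reaction energy in electronic energy between the separate, relaxed molecules of the two sides at PBE0-D3(BJ)/def2-TZVP//B3LYP-D3(BJ)/def2-SVP in the gas phase that comes to 29.5 kcal/mol. The series closes on a reaction energy in electronic energy between the separate, relaxed molecules of the two sides at ωB97M-V/def2-TZVP//B3LYP-D3(BJ)/def2-SVP in the gas phase that comes to 21.8 kcal/mol.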